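The forecaster had the structures, the bonds that change, the level and the medium in front of it, and it had no number of the calculation. It looked at this step: `C[S@@:1](=[O:3])[CH2:6][CH2:4]c1cccc(C#N)c1>>C[S:1][OH:3].N#Cc1cccc([CH:4]=[CH2:6])c1`.

The step drawn here, read from left to right, is a sulfoxide syn elimination.

What can be read off the drawing? S1 carries a methyl group, the oxygen O3 and the methylene carbon C6. C6 is joined to C4, and C4 bears H4 and an aryl ring with a cyano group in the meta position. H4-O3 forms, while H4-C4 and C6-S1 break, and C4-C6 rises to a double bond and S1-O3 drops to a single bond in the same step.

What should the barrier be? The forecaster reasoned that a hydrogen on the benzylic carbon C4 would leave more easily than an ordinary alkyl hydrogen, because charge developing at C4 would spread into the ring. It expected the cyano group to steady that charge from the meta position. It also expected the double bond forming in conjugation with the ring to pull the barrier down. The forecaster concluded that the barrier should sit somewhat below that of a simple dialkyl sulfoxide.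

Where should the atoms stand at the saddle point? The forecaster pictured H4 roughly midway between C4 and O3. It expected H4-C4 to be stretched past its equilibrium length and H4-O3 to be still stretched. It reasoned that C6-S1 would be elongated and the alkene partly formed. The forecaster concluded that the transition state would be central and neither clearly reactant-like nor product-like.

How high is the climb in the calculation? One convention comes ahead of the answer: energies are given in electronic energy at ωB97M-V/def2-TZVP//B3LYP-D3(BJ)/def2-SVP in the gas phase, unless something else is named, and a barrier is counted from the minimum at the reactant end of the path. For the step as a whole the calculation gives a reaction energy in electronic energy between the minima at the two ends of the path at ωB97M-V/def2-TZVP//B3LYP-D3(BJ)/def2-SVP in the gas phase that comes to 10.5 kcal/mol. For the saddle point it has a barrier of 33.0 kcal/mol in electronic energy above the minimum at the reactant end of the path at ωB97M-V/def2-TZVP//B3LYP-D3(BJ)/def2-SVP in the gas phase. The blind forecast of 26.0 kcal/mol for the barrier in electronic energy above the minimum at the reactant end of the path at ωB97M-V/def2-TZVP//B3LYP-D3(BJ)/def2-SVP in the gas phase came out 7.0 kcal/mol too low.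

How far has H4 moved from C4? The optimised structures have an H4-C4 distance of 1.10 Å at the reactant end of the path and an H4-C4 distance of 1.37 Å at the transition state. The forecast of 1.35 Å for H4-C4 came out 0.02 Å too short, which counts as a hit.

And how close has H4 come to O3? On the oxygen side the computed path has an H4-O3 distance of 0.97 Å at the product end of the path and an H4-O3 distance of 1.25 Å at the transition state. The forecast of 1.25 Å for H4-O3 came out exactly right, which counts as a hit.

What of the bond to sulfur? Here the calculation has a C6-S1 distance of 1.88 Å at the reactant end of the path and a C6-S1 distance of 2.28 Å at the transition state.

Which atoms carry the motion across the saddle point? The structure there has a single imaginary frequency of 1301i cm-1. In that mode, H4-O3 makes up 49% of the stretching of the three forming and breaking bonds in the imaginary mode, and H4-C4 makes up 50% of the stretching of the three forming and breaking bonds in the imaginary mode. For the bond to sulfur, C6-S1 makes up 0% of the stretching of the three forming and breaking bonds in the imaginary mode.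

Which atoms change their charge on the way to the saddle point? Charges come next, then bond orders, and the charges are IAO charges and the bond orders are of Wiberg's kind, in the IAO basis, at B3LYP-D3(BJ)/def2-SVP. On sulfur the calculation has a charge of 1.02 e on S1 at the reactant end of the path and a charge of 0.70 e on S1 at the transition state. The oxygen O3 has a charge of -0.88 e on O3 at the reactant end of the path and a charge of -0.69 e on O3 at the transition state. The migrating hydrogen has a charge of 0.16 e on H4 at the reactant end of the path and a charge of 0.24 e on H4 at the transition state. The methylene carbon has a charge of -0.37 e on C6 at the reactant end of the path and a charge of -0.27 e on C6 at the transition state.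

How far has each bond come at the saddle point? The computed structure has an H4-O3 bond order of 0.44, an H4-C4 bond order of 0.43 and a C6-S1 bond order of 0.51. Beside these stands a C4-C6 bond order of 1.31. For the two bonds to H4, H4-O3 has covered 52% of the way to its product bond order, and H4-C4 has covered 55% of the way to its product bond order. For the bond to sulfur, C6-S1 has covered 40% of the way to its product bond order. At the transition state, H4-C4 and H4-O3 are about equally far along, and along the path H4-C4 and H4-O3 change together. Along the path the bonds change in one stage. The three forming and breaking bonds have made 49% of their change in bond order on average at the transition state. The blind forecast that the transition state would be central holds: the saddle point is central.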